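`CCOC(C)(C)[C:8]#[CH:5].C1CO[BH:1]O1`

Two new bonds have to be made, C5-B1 and C8-H1, and one has to be broken, B1-H1, in the reaction drawn as `CCOC(C)(C)[C:8]#[CH:5].C1CO[BH:1]O1>>CCOC(C)(C)/[CH:8]=[CH:5]/[B:1]1OCCO1`. The step drawn here, read from left to right, is a hydroboration of an alkyne by a free monomeric borane, boron and hydrogen adding to one side over four centres. The alkyne `[CH:5]#[C:8]C(C)(C)OCC` is a terminal one: C5 is the end carbon and carries one hydrogen, and C8 is joined to a carbon that bears two methyl groups and an ethoxy group. The borane `[BH:1]1OCCO1` is a five-membered ring of B1, two oxygen atoms and two methylene carbons, and H1 is the one atom on B1 outside the ring. The product side holds a single molecule, the alkenyl boronate ester `CCOC(C)(C)/[CH:8]=[CH:5]/[B:1]1OCCO1`. H1 passes from B1 to C8, where it stands beside the carbon with the two methyl groups and the ethoxy group. C5 carries B1 and its original hydrogen. B1 has three neighbours on both sides of the reaction: the two ring oxygens and H1 in the borane, the two ring oxygens and C5 in the product. C5-C8, drawn as a triple bond in the alkyne, is drawn as a double bond in the product. B1 and H1 stand on one side of that double bond, and B1 lies opposite the carbon with the ethoxy group. The geometries come from B3LYP-D3(BJ)/def2-SVP and stay the same at both levels; all energies are electronic energies in the gas phase; a reaction energy is the difference between the separate, relaxed molecules of the two sides. At M06-2X/def2-TZVP this step's reaction energy is -48.6 kcal/mol; at ωB97M-V/def2-TZVP it is -50.3 kcal/mol; that is a shift of -1.7 kcal/mol. For this class (155 counted steps), the shift has its median at -1.9 kcal/mol; -2.3 kcal/mol to -1.5 kcal/mol holds eight of ten; among those counted, this step lies inside that span. As to a further step of the class, take 1.9 kcal/mol off the value at M06-2X/def2-TZVP, and the result estimates that step's reaction energy at ωB97M-V/def2-TZVP, usually to within 0.4 kcal/mol (how far that span reaches from its median); the margin is on the shift between the two levels alone, not on how accurate either level is. On this step: -48.6 kcal/mol less 1.9 kcal/mol gives -50.5 kcal/mol; at ωB97M-V/def2-TZVP the calculation gives -50.3 kcal/mol, a gap of 0.2 kcal/mol, inside the margin; without the median shift the two values lie 1.7 kcal/mol apart.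

How often such an estimate holds was counted on some computed cases of the class; for further cases it may hold less often.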